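Start with the bookkeeping of bonds, and keep `CO[CH2:3][C:1](=[O:7])[CH3:9]>>CO[C@H:3]1[O:7][C:1]1=[CH2:9].[H][H]` in front of you. In the reactant `CO[CH2:3][C:1](=[O:7])[CH3:9]` two bonds to hydrogen are given up: C3-H3 breaks and C9-H9 breaks. The two hydrogen atoms set free find each other, so H3-H9 forms and leaves as `[H][H]`. What happens to the carbon atoms they leave? C3 turns to the carbonyl oxygen, and C3-O7 forms. C3 was already joined to C1, and C1 to O7, so a ring of three atoms closes in the product `CO[C@H:3]1[O:7][C:1]1=[CH2:9]`. In the drawn structures C1-O7 drops to a single bond and C1-C9 rises to a double bond, which puts a methylene end on the small ring.

Now trace the reacting atoms at the saddle point: H3, C3, C1, C9, H9, with O7 on C1 reaching for C3. There they form a ring of six atoms.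

You now want an energy, and you need a convention for it. Throughout, energies are given in electronic energy at B3LYP-D3(BJ)/def2-SVP in the gas phase, unless something else is named, and a barrier is counted from the minimum at the reactant end of the path. The saddle point and the minima on both sides of it were optimised at that level; the other two levels are single points on those geometries.

How high is the climb at the geometry's own level? The calculation gives a barrier in electronic energy above the minimum at the reactant end of the path at B3LYP-D3(BJ)/def2-SVP in the gas phase that comes to 101.3 kcal/mol. And where does the path end? It gives a 64.5 kcal/mol reaction energy in electronic energy between the minima at the two ends of the path at B3LYP-D3(BJ)/def2-SVP in the gas phase.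

Here is the question for today: how much do these two numbers move when the level changes, and which way?

Take the next level by name. The calculation gives a barrier in electronic energy above the minimum at the reactant end of the path at M06-2X/def2-TZVP//B3LYP-D3(BJ)/def2-SVP in the gas phase that comes to 109.0 kcal/mol. Set against the starting level, going from B3LYP-D3(BJ)/def2-SVP to M06-2X/def2-TZVP//B3LYP-D3(BJ)/def2-SVP, in electronic energy in the gas phase, raises the barrier, counted from the minimum at the reactant end of the path, by 7.7 kcal/mol. For the two ends of the path you get a 60.8 kcal/mol reaction energy in electronic energy between the minima at the two ends of the path at M06-2X/def2-TZVP//B3LYP-D3(BJ)/def2-SVP in the gas phase.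

What about the third level? Here the calculation gives a barrier in electronic energy above the minimum at the reactant end of the path at ωB97M-V/def2-TZVP//B3LYP-D3(BJ)/def2-SVP in the gas phase that comes to 107.5 kcal/mol. Against the geometry's own level, going from B3LYP-D3(BJ)/def2-SVP to ωB97M-V/def2-TZVP//B3LYP-D3(BJ)/def2-SVP, in electronic energy in the gas phase, raises the barrier, counted from the minimum at the reactant end of the path, by 6.2 kcal/mol. For the ends of the path the calculation gives a 63.0 kcal/mol reaction energy in electronic energy between the minima at the two ends of the path at ωB97M-V/def2-TZVP//B3LYP-D3(BJ)/def2-SVP in the gas phase.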